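`[Au+:2]<-1(<-[P:1](C(C)(C)C)(c2c(-c3ccccc3)cccc2)C(C)(C)C)<-[C:4](C)#[C:3]1c1cccc(c1[NH2:7])-c1[n:6]c(c(nc1)N)C(=O)N[C@@H](CC)C>>[Au:2](<-[P:1](C(C)(C)C)(c1c(cccc1)-c1ccccc1)C(C)(C)C)[C:3]1=[C:4]([NH2+:7]c2c(cccc12)-c1cnc(N)c(C(=O)N[C@@H](CC)C)[n:6]1)C`. At one end of this drawing, an amide with a secondary butyl group sits on a pyrazine ring, next to N6 and beside an amino group. The same pyrazine ring joins a benzene ring, which carries N7 with its H7 on the neighbouring carbon and the alkyne C3-C4 one carbon further on. C4 ends in a methyl group, and the alkyne leads to Au2. An arrow in the drawing marks a ligand atom that lends electrons to the metal, and arrows from neighbouring carbons stand together for one side-on hold. In the starting complex Au2 holds a biphenylyl di-tert-butylphosphine. The step is the closure of a five-membered ring by a neighbouring heteroatom on a gold-bound alkyne. By the drawing, C4-N7 forms while Au2-C4 breaks. The origin of both energies and geometries is the neural network potential OrbMol v2. The complex carries one positive charge, and the counterion was left out.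

The forecaster had the drawing, the kind of step, the method and a note on the starting form, but no number. The forecaster read the step as attack of the aniline nitrogen N7 on C4 in an endo closure, leaving a vinyl gold on an indole-type ring with a protonated, ammonium-like nitrogen. The strongly donating phosphine was taken to temper the gold cation while helping it slip toward a single carbon, and positive character at the methyl-bearing C4 was thought to ease the way. Against that, the forecaster set an aniline nitrogen weakened by conjugation with its ring and a short tether that forced the alkyne to bend, and it expected a modest barrier rather than a vanishing one. The pyrazine nitrogen N6 was seen accepting a hydrogen bond from H7, a contact that strengthened as N7 gained positive charge and helped at the transition state and after the step. The forecaster weighed a strong sigma bond from gold to carbon and a new bond from carbon to nitrogen against a localised ammonium charge and lost conjugation, and it judged the step moderately downhill. At the saddle point the forecaster pictured the new bond well along and C4 already well slipped from gold.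

The result opens with the energies and then turns to the bonds. OrbMol v2 aims to copy ωB97M-V/def2-TZVPD, and a small network trained at that level on like steps corrected the electronic energies. The electronic energies hold no zero-point energy. Gas-phase electronic energy is meant, counted from the starting form. The step crosses a 14.5 kcal/mol barrier. The barrier is that of a single initial conformer. On the barrier the forecaster gave 12.0 kcal/mol, which is 2.5 kcal/mol too low. The second minimum sits 9.2 kcal/mol below the first, which leaves an activation barrier of 23.7 kcal/mol for the way back. For end minus start the forecast stood at -7.0 kcal/mol, 2.2 kcal/mol too high.

At the saddle point C4-N7 is 2.26 Å, after the step 1.50 Å. For C4-N7 at the saddle point the forecast was 2.02 Å, 0.24 Å too short. Au2-C4 comes to 2.71 Å in the transition structure, against 2.28 Å before the step and 3.05 Å after the step. On Au2-C4 in the transition structure the forecaster said 2.70 Å, which is 0.01 Å too short. Au2-C3 reads 2.10 Å in the transition state, against 2.31 Å before the step and 2.06 Å after the step. At the transition state C3-C4 measures 1.26 Å; it is 1.23 Å before the step and 1.34 Å after the step. The angle Au2-C3-C4 passes from 73° through 105° at the saddle to 127°. The angle P1-Au2-C3 goes from 176° at the saddle point to 178° after the step. Au2-P1 is 2.32 Å before the step, 2.32 Å at the transition state and 2.33 Å after the step. Before the step the contact H7···N6 is 2.1 Å, at the saddle point 2.1 Å, after the step 2.2 Å. Judged by these distances, the forecaster's guess that this contact would strengthen did not hold.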